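The ring in which the bonds change holds six reacting atoms, and the reaction as drawn names them: `CS[c:8]1o[cH:6][cH:1][cH:9]1.COC(=O)OC[CH:2]=[O:5]>>COC(=O)OC[C@H:2]1[C@@H:6]2O[C@@:8](SC)([CH:9]=[CH:1]2)[O:5]1`. C6, C1, C9 and C8 come from the sulfur-bearing heterocycle, C2 and O5 from the aldehyde group of the second partner. As drawn, from left to right, this step is a hetero-Diels-Alder reaction of a diene with a heterodienophile. Reading the two sides against each other, C6-C2 and C8-O5 are the two new bonds. C2-O5 drops to a single bond, C6-C1 and C9-C8 drop to single bonds, and C1-C9 rises to a double bond. In the product, C8 carries the methylthio group and two oxygen atoms, the ring oxygen and O5. The transition state of this path has the endo shape. How high does that saddle point lie? How far does the number move from one kind of energy to the next? And what happens to it when the zero of the count moves?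

From here on, energies are given in electronic energy at ωB97M-V/def2-TZVP//B3LYP-D3(BJ)/def2-SVP in the gas phase and a barrier is counted from the separated molecules, unless something else is named. The step then has a barrier that comes to 17.3 kcal/mol above the separated molecules, in electronic energy at ωB97M-V/def2-TZVP//B3LYP-D3(BJ)/def2-SVP in the gas phase. Zero-point energy comes in next, giving a barrier that comes to 19.3 kcal/mol above the separated molecules, in electronic energy with zero-point energy at ωB97M-V/def2-TZVP//B3LYP-D3(BJ)/def2-SVP in the gas phase. Enthalpy comes after it, with a barrier that comes to 18.4 kcal/mol above the separated molecules, in enthalpy at ωB97M-V/def2-TZVP//B3LYP-D3(BJ)/def2-SVP in the gas phase. The free energy of activation is the difference in Gibbs energy between the transition state and the starting state at a given temperature and pressure, the quantity that enters a rate constant through its exponent. In that kind of energy the step has a barrier that comes to 33.4 kcal/mol above the separated molecules, in free energy (harmonic, 1 atm) at ωB97M-V/def2-TZVP//B3LYP-D3(BJ)/def2-SVP in the gas phase. At B3LYP-D3(BJ)/def2-SVP in the gas phase, free energy (harmonic, 1 atm) in place of electronic energy raises the barrier, counted from the separated molecules, by 16.1 kcal/mol. The treatment of the low modes is the next term to vary, and it gives a barrier that comes to 34.0 kcal/mol above the separated molecules, in free energy (low modes after Grimme, 1 atm) at ωB97M-V/def2-TZVP//B3LYP-D3(BJ)/def2-SVP in the gas phase. Changing the standard state gives a barrier that comes to 31.5 kcal/mol above the separated molecules, in free energy (harmonic, 1 M) at ωB97M-V/def2-TZVP//B3LYP-D3(BJ)/def2-SVP in the gas phase. For low modes after Grimme, the same change gives a barrier that comes to 32.1 kcal/mol above the separated molecules, in free energy (low modes after Grimme, 1 M) at ωB97M-V/def2-TZVP//B3LYP-D3(BJ)/def2-SVP in the gas phase.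

All of these count from the separated molecules. The reactant end of the path is a minimum of its own, the complex of the two partners, and it offers a second zero. From that minimum the step has a barrier that comes to 23.3 kcal/mol above the complex of the two partners, in electronic energy at ωB97M-V/def2-TZVP//B3LYP-D3(BJ)/def2-SVP in the gas phase. Turning to free energy, the same zero gives a barrier that comes to 27.2 kcal/mol above the complex of the two partners, in free energy (harmonic, 1 atm) at ωB97M-V/def2-TZVP//B3LYP-D3(BJ)/def2-SVP in the gas phase. With low modes after Grimme it gives a barrier that comes to 26.2 kcal/mol above the complex of the two partners, in free energy (low modes after Grimme, 1 atm) at ωB97M-V/def2-TZVP//B3LYP-D3(BJ)/def2-SVP in the gas phase.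

Where the step leads is the last question. The path has a reaction energy that comes to 10.6 kcal/mol between the minima at the two ends of the path, in electronic energy at B3LYP-D3(BJ)/def2-SVP in the gas phase. The step has a reaction energy that comes to 3.8 kcal/mol between the minima at the two ends of the path, in electronic energy at ωB97M-V/def2-TZVP//B3LYP-D3(BJ)/def2-SVP in the gas phase.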